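How far along its path does the saddle point of this selenium compound's reaction lie, and how does that compare with other steps of its kind?

At the reactant end of the path, before any bond has started to change, there is a single molecule, `CC(=O)N[CH2:2][CH2:8][Se@@:1](C)=[O:6]`. Let us read it from one end to the other. An acetyl group sits on a nitrogen atom, and this amide nitrogen carries a chain of two carbons. The chain carbon bonded to the nitrogen is C2. It bears two hydrogens, and one of them is named H2. The other chain carbon is C8, a methylene group, and it is bonded to Se1. The selenium atom carries three groups: C8, a methyl group, and O6, which is drawn with a double bond to Se1.

The whole change is written as `CC(=O)N[CH2:2][CH2:8][Se@@:1](C)=[O:6]>>CC(=O)N[CH:2]=[CH2:8].C[Se:1][OH:6]`. As drawn, from left to right, this step is a selenoxide syn elimination.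

Now let us take the account atom by atom. H2 starts on C2 and ends on O6: H2-C2 breaks and H2-O6 forms. In the same step C8-Se1 breaks, and Se1 leaves the carbon chain, taking its methyl group and O6 with it. C2-C8 rises to a double bond, and Se1-O6 drops to a single bond. That makes two bonds that break, one that forms, and two that change their order. O6 is bonded to Se1 on both sides of the arrow.

Two molecules stand at the product end. The first is `[CH2:8]=[CH:2]NC(C)=O`. Here C2 still bears the amide nitrogen and has one hydrogen left, while C8 has become a terminal methylene group, double-bonded to C2. The acetyl group on the nitrogen is drawn the same as in the reactant. The second product is `C[Se:1][OH:6]`. In it Se1 bears the methyl group and O6, and O6 now bears the former H2. So the reacting atoms are C2 and C8 in the chain, Se1 and O6 in the selenium group, and H2 passing between the two groups.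

How far a bond has come means the share that it has made of its change in Wiberg bond order between the path's two ends; energies are electronic, at B3LYP-D3(BJ)/def2-SVP, in the gas phase, counted from the minimum at the reactant end of the path. This step's barrier is 20.1 kcal/mol and its reaction energy -10.5 kcal/mol. At the saddle point H2-O6 measures 1.28 Å (bond order 0.41), H2-C2 measures 1.34 Å (bond order 0.48) and C8-Se1 measures 2.46 Å (bond order 0.47). There the three forming and breaking bonds have come 47% of their way on the mean; in its class, 73 steps computed alike, the median is 46% and eight of ten lie between 44% and 48%: this step lies at the upper edge of that span, within a point of its end. Of these steps the half with a reaction energy of -6.7 kcal/mol or under has its saddle points at a median of 46%, the other half at 47%: within a point of each other: in this class the two halves do not part; this step is of the more downhill half. Beside two other classes computed alike, from the most downhill on, each with its median reaction energy and the median of how far the bonds have come at its saddle points: a Diels-Alder reaction, 3,898 steps: -35.0 kcal/mol, 35%; a [3,3]-sigmatropic rearrangement of an allylic cyanate or thiocyanate to an isocyanate or isothiocyanate, 165 steps: -29.7 kcal/mol, 38%; this step's class, 73 steps: -6.7 kcal/mol, 46%. In this step's class the bonds have come within 2 points of the class's median in eight of ten or more of the steps: so much to allow for on a next step of the class. With the geometries unchanged, a better level, ωB97M-V/def2-TZVP, gives this step a barrier of 27.7 kcal/mol.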